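I start with what the forecaster had in front of it. It had two structures, the list of bonds that change, the level and the medium. It had no number from the calculation: no energy, no distance, no charge. So I begin where it began, with the drawing. The reaction as drawn is `[H]/[N:7]=[C:5](/C)N.[H]/N=[C:9](/N)[N:1](C)C>>[H]/N=[C:9](/N)[C:5](C)(N)[NH:7][N:1](C)C`. Partner A is `[H]/N=[C:9](/N)[N:1](C)C`, which bears N1 and C9, and partner B is `[H]/[N:7]=[C:5](/C)N`, which bears C5 and N7.

I read the drawing atom by atom. C9 bears an imine nitrogen, an amino group and N1, and N1 carries two methyl groups. C5 bears a methyl group, an amino group and a double bond to N7. In the product, C9 keeps its imine nitrogen and its amino group and is joined to C5. C5 now carries its methyl group, its amino group and N7. N7 is joined to N1. So C9-C5 forms, N1-N7 forms, N1-C9 breaks, and C5-N7 drops to a single bond. The reacting atoms C9, C5, N7 and N1 make a ring of four atoms at the transition state. That much is settled.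

Now the forecaster's line of thought. The forecaster reasoned that C5 and C9 were both electrophilic carbons. It argued that a bond between them would force two electron-poor centres into contact. The forecaster judged the dimethylamino group a poor leaving group. It thought the link from N1 to N7 would be a weak one between two atoms with lone pairs. It reasoned that the amidine would give up its conjugation and that the guanidine would give up one donor nitrogen. The forecaster concluded that the step would be strongly endothermic. The forecaster inferred the height of the barrier from that reaction energy. The transition state should then be late and look like the product. The forecaster expected C9-C5 to be fairly short at that point. It expected N1-C9 to be stretched well past a normal single bond.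

Now I turn to the calculation, and I take the height of the climb. Energies are given in electronic energy at ωB97M-V/def2-TZVP//B3LYP-D3(BJ)/def2-SVP in the gas phase, unless something else is named, and a barrier is counted from the separated molecules. With the saddle point and the minima on both sides kept as optimised at B3LYP-D3(BJ)/def2-SVP, the barrier in electronic energy above the separated molecules in the gas phase comes to 86.5 kcal/mol at B3LYP-D3(BJ)/def2-SVP, 94.4 kcal/mol at M06-2X/def2-TZVP and 93.3 kcal/mol at ωB97M-V/def2-TZVP. The blind forecast of 60.0 kcal/mol for the barrier in electronic energy above the separated molecules at ωB97M-V/def2-TZVP//B3LYP-D3(BJ)/def2-SVP in the gas phase was 33.3 kcal/mol too low.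

I commit to that height and ask what stands inside it. The deformation of the two partners comes next. The electronic distortion energy of partner B at B3LYP-D3(BJ)/def2-SVP in the gas phase, 30.1 kcal/mol, is smaller than that of partner A, 37.0 kcal/mol. Between them the calculation also holds an electronic interaction energy of 19.5 kcal/mol between the two distorted partners at the transition state at B3LYP-D3(BJ)/def2-SVP in the gas phase.

On to the frontier orbitals. Partner A has the HOMO of partner A at -5.9 eV at B3LYP-D3(BJ)/def2-SVP and the LUMO of partner A at 1.1 eV at B3LYP-D3(BJ)/def2-SVP. Partner B has the HOMO of partner B at -6.4 eV at B3LYP-D3(BJ)/def2-SVP and the LUMO of partner B at 1.0 eV at B3LYP-D3(BJ)/def2-SVP. For the two possible pairings, the gap from the HOMO of partner B to the LUMO of partner A at B3LYP-D3(BJ)/def2-SVP, 7.6 eV, is larger than the gap from the HOMO of partner A to the LUMO of partner B at B3LYP-D3(BJ)/def2-SVP, 6.9 eV.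

Geometry now, one bond at a time. The new carbon-carbon bond is my starting point. At the product end of the path stands a C9-C5 distance of 1.55 Å at the product end of the path, and the optimised transition state has a C9-C5 distance of 2.01 Å at the transition state. The forecast of 2.05 Å for C9-C5 was 0.04 Å too long, which counts as a hit.

The bond that breaks is my next stop. The reactant end of the path has an N1-C9 distance of 1.39 Å at the reactant end of the path, and the transition state has an N1-C9 distance of 1.65 Å at the transition state. The forecast of 1.95 Å for N1-C9 was 0.30 Å too long.

One contact remains, the one between the two nitrogens. The transition state has an N1-N7 distance of 1.79 Å, and the product end of the path has an N1-N7 distance of 1.41 Å at the product end of the path.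

That leaves the look of the saddle point, so I need one more convention. By bond order is meant the Wiberg bond order in the IAO basis, by charge the IAO charge, at B3LYP-D3(BJ)/def2-SVP. I take the flow of charge between the partners: partner A has given up 0.16 e of charge at the transition state, and partner B has taken up 0.16 e of charge at the transition state.

Then the bonds themselves. At the transition state I find C9-C5 with a bond order of 0.44 at the transition state and N1-N7 with a bond order of 0.63. Beside them stand N1-C9 with a bond order of 0.72 and C5-N7 with a bond order of 1.19.

Now I go through the progress, bond by bond. C9-C5 has made 48% of its change in bond order. N1-N7 has made 62% of its change in bond order. N1-C9 has made 37% of its change in bond order. For the pair that shares N1, at the transition state, N1-C9 is less advanced than N1-N7. On average the three forming and breaking bonds stand at 49% of their change in bond order at the transition state. The blind forecast that the transition state would be late does not hold: the saddle point is central.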